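Before trusting any barrier, ask what the drawing itself can tell: `CC[N+:3](=[CH2:6])[O-:7].FC(F)C[C:5]#[CH:1]>>CC[N:3]1[CH2:6][CH:1]=[C:5](CC(F)F)[O:7]1`

On the left, N3 carries an ethyl group, a double bond to the methylene carbon C6 and a single bond to O7, with a formal positive charge on N3 and a formal negative charge on O7. In the partner, C1 is the end of the triple bond and holds one hydrogen, while C5 carries a methylene group that leads on to a difluoromethyl end. On the right, two bonds have formed, C6-C1 and O7-C5. C6-N3 drops to a single bond, and C1-C5 remains as a double bond. The product is a ring of five atoms: N3, C6, C1, C5 and O7 in turn.

The step drawn here, read from left to right, is a 1,3-dipolar cycloaddition of a nitrone to an alkyne.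

What has to be known? How high is the saddle point, and how much of that figure belongs to the level used? The saddle point and the minima on both sides were optimised at B3LYP-D3(BJ)/def2-SVP, and every other level here is a single point on those geometries. What follows is electronic energy at B3LYP-D3(BJ)/def2-SVP in the gas phase, with each barrier counted from the separated molecules, wherever nothing else is named.

The geometry's own level comes first, and it yields a barrier of 6.2 kcal/mol at B3LYP-D3(BJ)/def2-SVP in the gas phase, in electronic energy, above the separated molecules. What remains once the dispersion term is left out? The calculation returns a barrier of 12.4 kcal/mol at B3LYP/def2-SVP//B3LYP-D3(BJ)/def2-SVP in the gas phase, in electronic energy, above the separated molecules. A change of basis set brings a barrier of 11.8 kcal/mol at B3LYP/6-31G(d)//B3LYP-D3(BJ)/def2-SVP in the gas phase, in electronic energy, above the separated molecules. A further functional, on the basis set of the geometry's own level, brings a barrier of 4.9 kcal/mol at PBE0-D3(BJ)/def2-SVP//B3LYP-D3(BJ)/def2-SVP in the gas phase, in electronic energy, above the separated molecules. Another on that basis set brings a barrier of 8.8 kcal/mol at ωB97X-D/def2-SVP//B3LYP-D3(BJ)/def2-SVP in the gas phase, in electronic energy, above the separated molecules. The remaining level has a different basis set as well, and there the calculation arrives at a barrier of 11.1 kcal/mol at ωB97M-V/def2-TZVP//B3LYP-D3(BJ)/def2-SVP in the gas phase, in electronic energy, above the separated molecules.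

Now the other end of the path: what separates the two molecules on the left from the ring on the right? The geometry's own level comes with a -52.8 kcal/mol reaction energy at B3LYP-D3(BJ)/def2-SVP in the gas phase, in electronic energy, between the separate, relaxed molecules of the two sides. Leaving out the dispersion term brings a -46.9 kcal/mol reaction energy at B3LYP/def2-SVP//B3LYP-D3(BJ)/def2-SVP in the gas phase, in electronic energy, between the separate, relaxed molecules of the two sides, and the change of basis set brings a -49.1 kcal/mol reaction energy at B3LYP/6-31G(d)//B3LYP-D3(BJ)/def2-SVP in the gas phase, in electronic energy, between the separate, relaxed molecules of the two sides. The next name in the series brings a -60.3 kcal/mol reaction energy at PBE0-D3(BJ)/def2-SVP//B3LYP-D3(BJ)/def2-SVP in the gas phase, in electronic energy, between the separate, relaxed molecules of the two sides. The two remaining levels bring a -57.9 kcal/mol reaction energy at ωB97X-D/def2-SVP//B3LYP-D3(BJ)/def2-SVP in the gas phase, in electronic energy, between the separate, relaxed molecules of the two sides and a -53.3 kcal/mol reaction energy at ωB97M-V/def2-TZVP//B3LYP-D3(BJ)/def2-SVP in the gas phase, in electronic energy, between the separate, relaxed molecules of the two sides.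

How large is each shift in the barrier, measured from the geometry's own level? The dispersion term has a number of its own: at B3LYP-D3(BJ)/def2-SVP, in electronic energy, the D3(BJ) dispersion term lowers the barrier, counted from the separated molecules, by 6.2 kcal/mol. For the change of basis set together with the loss of the dispersion term, set against B3LYP-D3(BJ)/def2-SVP, B3LYP/6-31G(d)//B3LYP-D3(BJ)/def2-SVP raises the barrier, counted from the separated molecules, by 5.6 kcal/mol; both barriers are in electronic energy in the gas phase. Turning to the next name, set against B3LYP-D3(BJ)/def2-SVP, PBE0-D3(BJ)/def2-SVP//B3LYP-D3(BJ)/def2-SVP lowers the barrier, counted from the separated molecules, by 1.3 kcal/mol; both barriers are in electronic energy in the gas phase. With the one after it, set against B3LYP-D3(BJ)/def2-SVP, ωB97X-D/def2-SVP//B3LYP-D3(BJ)/def2-SVP raises the barrier, counted from the separated molecules, by 2.6 kcal/mol; both barriers are in electronic energy in the gas phase. And for the remaining level, set against B3LYP-D3(BJ)/def2-SVP, ωB97M-V/def2-TZVP//B3LYP-D3(BJ)/def2-SVP raises the barrier, counted from the separated molecules, by 4.9 kcal/mol; both barriers are in electronic energy in the gas phase.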